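Look first at what sits on the reacting atoms in `C=[CH:4][NH:1][CH2:9]/[N:8]=C\C>>[NH:1]=[CH2:9].C=[CH:4]/[N:8]=C/C`: C4 is a vinyl carbon, double-bonded to a terminal methylene; N1 is an amine nitrogen with one hydrogen, flanked by C4 on one side and C9 on the other; C9 is a methylene joining two nitrogens; and N8 is an imine nitrogen, double-bonded to a carbon that bears a methyl group.

A carbon-nitrogen bond forms, two carbon-nitrogen bonds break and a carbon-nitrogen single bond becomes a double bond: this step and the other members of its class, steps that start from one molecule, taken from a public data set and computed anew, share this pattern of bonds. In the steps of one class the same bonds change and the same ones share an atom; the members have at most 10 non-hydrogen atoms.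

What is the reactant, then? It is one open chain, with the vinyl group on N1 and the imine nitrogen N8 tied to N1 through C9. Which atoms change partners? C4 starts on N1 and ends on N8: the C4-N8 bond forms and the N1-C4 bond breaks. C9 starts between two nitrogens and keeps only N1: the C9-N8 bond breaks and C9-N1 rises to a double bond. What does the saddle point contain? There the reacting atoms C4, N1, C9 and N8 form a ring of four atoms. And what comes out? The products are `[CH2:9]=[NH:1]`, whose N1 and C9 bear hydrogens alone, and `C=[CH:4]/[N:8]=C/C`, where N8 now bears the vinyl carbon C4 beside its imine carbon.

Both barriers are electronic energies in the gas phase, counted from the minimum at the reactant end of the path, on geometries from B3LYP-D3(BJ)/def2-SVP. +0.2 kcal/mol: by so much this step's barrier moves from B3LYP/def2-SVP, 71.0 kcal/mol, to B3LYP-D3(BJ)/def2-SVP, 71.2 kcal/mol. Among the 162 steps of its class computed alike the median move is -0.7 kcal/mol; between -1.6 kcal/mol and +0.2 kcal/mol lie eight of ten: this step lies at the upper edge of that span. The class's median move, -0.7 kcal/mol, is smaller than the allowance, so it is the allowance that counts; for a next step of this class computed alike, add the class's median to its barrier at B3LYP/def2-SVP and allow 0.9 kcal/mol either way for the barrier at B3LYP-D3(BJ)/def2-SVP: eight of ten or more of the counted steps lay inside. With nothing added this step's barriers at B3LYP/def2-SVP and at B3LYP-D3(BJ)/def2-SVP lie 0.2 kcal/mol apart; adding the median gives 70.3 kcal/mol and leaves 0.9 kcal/mol: within the allowance; here the barrier at B3LYP/def2-SVP taken as it is lies nearer than the sum. This step is itself among the 162 steps counted.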